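The bonds to make and break can be read straight off the drawing: `C/[CH:8]=[CH:4]/[CH2:1][O:3]/[CH:5]=[CH:9]\Br>>C[C@@H:8]([CH:4]=[CH2:1])[C@H:9](Br)[CH:5]=[O:3]`. C9-C8 forms and O3-C1 breaks. That is one new carbon-carbon bond and one lost carbon-oxygen bond, and the rest of the change is a shift of double bonds. C5-O3 rises to a double bond, and C1-C4 rises to a double bond. C9-C5 drops to a single bond, and C4-C8 drops to a single bond.

Any synthetic chemist sees an allyl vinyl ether here and calls this a Claisen rearrangement. Walk along the starting material. A methyl group stands on C8, and C8 is double-bonded to C4. C4 is joined to C1, a methylene carbon, and C1 is joined to O3. O3 is joined to C5, and C5 is double-bonded to C9, which carries the bromine. Those six atoms form an open chain with C8 and C9 at its ends. As drawn, the methyl group and C1 are trans across the double bond between C4 and C8, and O3 and the bromine are cis across the double bond between C5 and C9.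

At the saddle point these six reacting atoms form a ring, and the calculation has it as a chair. The product is an open chain again. C5 is an aldehyde carbon with O3 as its oxygen, C9 carries the bromine and links C5 to C8, and C8 carries the methyl group and a vinyl group made of C4 and C1. C8 and C9 are neighbouring stereocentres in the product as drawn, each with its configuration defined.

What does it cost to reach that chair?

Each number in a solvent rests on single points at the gas-phase geometries, in electronic energy at B3LYP-D3(BJ)/def2-SVP, and is set against the gas phase; the barrier is counted from the minimum at the reactant end of the path; up to 0.5 kcal/mol counts as about the same. The calculation finds a barrier of 25.8 kcal/mol in the gas phase. For acetonitrile, the conductor-like model lowers the barrier by 0.9 kcal/mol; SMD lowers it by 0.3 kcal/mol: the second counts as about the same as in the gas phase. For toluene, the conductor-like model lowers the barrier by 0.4 kcal/mol; SMD leaves it unchanged to the tenth of a kcal/mol: both count as about the same as in the gas phase. Between the two solvents in the conductor-like model the barrier differs by 0.5 kcal/mol, which counts as about the same. By charge is meant the IAO charge. The labelled atoms are C1, C4, C8, C9, C5 and O3 as drawn, and at them C9-C8 forms, O3-C1 breaks, C5-O3 rises to a double bond, C1-C4 rises to a double bond, C9-C5 drops to a single bond and C4-C8 drops to a single bond. At the transition state the labelled atoms bear 0.18 e more charge, signs aside, than at the reactant end of the path. Take 100 steps computed alike whose labelled atoms bear over 0.10 e more charge, signs aside, at the transition state: acetonitrile in the conductor-like model lowers the barrier in 64 of them, leaves it about the same in 20 and raises it in 16; this step is among the 64 with the lower barrier; in SMD acetonitrile leaves this step's barrier about the same.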